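A: In `C[C@@H:3]1[S:6][CH:7]=[C:5]1[N+](=O)[O-]>>C/[CH:3]=[C:5](\[N+](=O)[O-])[CH:7]=[S:6]` the one bond to break is S6-C3, and no new bond forms.

B: What else changes in the ring?

A: The reactant has a four-membered ring of S6, C7, C5 and C3. C3 carries the methyl group, and C5 carries the nitro group. As drawn, C7-C5 drops to a single bond, S6-C7 rises to a double bond, and C5-C3 rises to a double bond.

B: And the open side of the arrow?

A: An open chain. C3 keeps its methyl group and is double-bonded to C5, C5 keeps its nitro group, and C7 ends double-bonded to S6.

B: Does this step have a name?

A: As drawn, from left to right, this step is a four-electron ring opening of a 2H-thiete.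

B: Where were its structures found?

A: The saddle point and the minima on both sides were optimised at B3LYP-D3(BJ)/def2-SVP, and every other level here is a single point on those geometries. The level is B3LYP-D3(BJ)/def2-SVP in the gas phase and the energies are given in electronic energy, unless something else is named; a barrier is counted from the reactant at its lowest located minimum.

B: Then two questions stand open. How far does the barrier differ from level to level? Which sign does each level give the reaction energy? Take the shifts from the geometry's own level, and begin with the dispersion term.

A: At B3LYP-D3(BJ)/def2-SVP, in electronic energy, the D3(BJ) dispersion term moves the barrier, counted from the reactant at its lowest located minimum, by 0.1 kcal/mol, which counts as about the same.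

B: And a change of basis set with that dispersion term kept?

A: Going from B3LYP-D3(BJ)/def2-SVP to B3LYP-D3(BJ)/6-31G(d)//B3LYP-D3(BJ)/def2-SVP, in electronic energy in the gas phase, moves the barrier, counted from the reactant at its lowest located minimum, by 0.2 kcal/mol, which counts as about the same.

B: Now the two levels that share one functional and differ in basis set.

A: Going from B3LYP-D3(BJ)/def2-SVP to M06-2X/6-311+G(d,p)//B3LYP-D3(BJ)/def2-SVP, in electronic energy in the gas phase, raises the barrier, counted from the reactant at its lowest located minimum, by 6.0 kcal/mol. Going from B3LYP-D3(BJ)/def2-SVP to M06-2X/def2-TZVP//B3LYP-D3(BJ)/def2-SVP, in electronic energy in the gas phase, raises the barrier, counted from the reactant at its lowest located minimum, by 6.9 kcal/mol.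

B: One level remains.

A: Going from B3LYP-D3(BJ)/def2-SVP to ωB97X-D/def2-TZVP//B3LYP-D3(BJ)/def2-SVP, in electronic energy in the gas phase, raises the barrier, counted from the reactant at its lowest located minimum, by 7.2 kcal/mol.

B: Now the barriers themselves, in that same order.

A: The barrier in electronic energy above the reactant at its lowest located minimum in the gas phase, always with the saddle point and the minima on both sides as optimised at B3LYP-D3(BJ)/def2-SVP, comes to 20.4 kcal/mol at B3LYP-D3(BJ)/def2-SVP, 20.5 kcal/mol at B3LYP/def2-SVP, 20.6 kcal/mol at B3LYP-D3(BJ)/6-31G(d), 26.4 kcal/mol at M06-2X/6-311+G(d,p), 27.3 kcal/mol at M06-2X/def2-TZVP and 27.6 kcal/mol at ωB97X-D/def2-TZVP.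

B: Now the reaction energies, level by level.

A: The calculation gives a reaction energy of -3.4 kcal/mol in electronic energy between the separate, relaxed molecules of the two sides at B3LYP-D3(BJ)/def2-SVP in the gas phase. Next comes a reaction energy of -3.6 kcal/mol in electronic energy between the separate, relaxed molecules of the two sides at B3LYP/def2-SVP//B3LYP-D3(BJ)/def2-SVP in the gas phase. Then comes a reaction energy of -2.6 kcal/mol in electronic energy between the separate, relaxed molecules of the two sides at B3LYP-D3(BJ)/6-31G(d)//B3LYP-D3(BJ)/def2-SVP in the gas phase.

B: And the three remaining levels?

A: The first of them gives a reaction energy of 0.2 kcal/mol in electronic energy between the separate, relaxed molecules of the two sides at M06-2X/6-311+G(d,p)//B3LYP-D3(BJ)/def2-SVP in the gas phase. Beside it stands a reaction energy of 1.4 kcal/mol in electronic energy between the separate, relaxed molecules of the two sides at M06-2X/def2-TZVP//B3LYP-D3(BJ)/def2-SVP in the gas phase. Last comes a reaction energy of 2.7 kcal/mol in electronic energy between the separate, relaxed molecules of the two sides at ωB97X-D/def2-TZVP//B3LYP-D3(BJ)/def2-SVP in the gas phase.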